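`COC(=O)c1cc[c:3]([CH-:7][O:1][CH2:5][CH:8]=[CH2:4])cc1`

C7 carries the formal negative charge and one hydrogen, and it sits between ring carbon C3 and the ether oxygen O1. The ring has a methyl ester group para to C3. From O1 an allyl chain runs on: C5 is the methylene next to oxygen, C8 the middle carbon, C4 the terminal alkene carbon. The step as drawn: `COC(=O)c1cc[c:3]([CH-:7][O:1][CH2:5][CH:8]=[CH2:4])cc1>>COC(=O)c1cc[c:3]([C@@H:7]([CH2:4][CH:8]=[CH2:5])[O-:1])cc1`.

The step drawn here, read from left to right, is a [2,3]-Wittig rearrangement.

Reading the two sides: C4-C7 forms and C5-O1 breaks. C8-C5 rises to a double bond, and C4-C8 drops to a single bond. The formal charge moves from C7 to O1. Five of the labelled atoms form a ring at the transition state, and C7-C3 lies outside it.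

The forecaster reasoned that the aryl ring with its ester group would spread the charge on C7 and make the reactant more comfortable. That should raise the barrier against an unstabilised ether carbanion. The forecaster thought that the unsubstituted C4 end would allow a compact transition state. It assumed that an anion with no counterion would meet a lower barrier. The forecaster concluded that the step should be accessible but have a real barrier.

For the energy of the step, the forecaster argued that trading a carbon-oxygen single bond for a carbon-carbon single bond should pay, and that an alkoxide should be a better home for the charge. It reasoned that the lost conjugation of the carbanion with the ring and ester would reduce the gain. The forecaster concluded that the step should be clearly downhill but not dramatically so.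

Now the height of the saddle point. Unless something else is named, an energy here is an electronic energy at ωB97M-V/def2-TZVP on geometries from B3LYP-D3(BJ)/def2-SVP in the gas phase, and a barrier is counted from the reactant at its lowest located minimum. The calculation gives a 16.5 kcal/mol barrier in electronic energy above the reactant at its lowest located minimum at ωB97M-V/def2-TZVP//B3LYP-D3(BJ)/def2-SVP in the gas phase. For the barrier, the blind forecast of 14.0 kcal/mol for the barrier in electronic energy above the reactant at its lowest located minimum at ωB97M-V/def2-TZVP//B3LYP-D3(BJ)/def2-SVP in the gas phase was 2.5 kcal/mol too low.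

With the saddle point and the minima on both sides kept as optimised at B3LYP-D3(BJ)/def2-SVP, the barrier in electronic energy above the reactant at its lowest located minimum in the gas phase comes to 9.4 kcal/mol at B3LYP-D3(BJ)/def2-SVP, 8.3 kcal/mol at B3LYP-D3(BJ)/def2-TZVP, 12.0 kcal/mol at PBE0-D3(BJ)/def2-SVP, 11.3 kcal/mol at PBE0-D3(BJ)/def2-TZVP and 16.5 kcal/mol at ωB97M-V/def2-TZVP. Taking the geometry's own level as the reference, going from B3LYP-D3(BJ)/def2-SVP to B3LYP-D3(BJ)/def2-TZVP//B3LYP-D3(BJ)/def2-SVP, in electronic energy in the gas phase, lowers the barrier, counted from the reactant at its lowest located minimum, by 1.1 kcal/mol. Next, going from B3LYP-D3(BJ)/def2-SVP to PBE0-D3(BJ)/def2-SVP//B3LYP-D3(BJ)/def2-SVP, in electronic energy in the gas phase, raises the barrier, counted from the reactant at its lowest located minimum, by 2.6 kcal/mol. The third comparison: going from B3LYP-D3(BJ)/def2-SVP to PBE0-D3(BJ)/def2-TZVP//B3LYP-D3(BJ)/def2-SVP, in electronic energy in the gas phase, raises the barrier, counted from the reactant at its lowest located minimum, by 1.9 kcal/mol.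

Where the step leads. The path ends with a reaction energy of -12.3 kcal/mol in electronic energy between the minima at the two ends of the path at ωB97M-V/def2-TZVP//B3LYP-D3(BJ)/def2-SVP in the gas phase. The geometry's level yields a reaction energy of -7.3 kcal/mol in electronic energy between the minima at the two ends of the path at B3LYP-D3(BJ)/def2-SVP in the gas phase. The step also has a reaction energy of -11.5 kcal/mol in electronic energy between the separate, relaxed molecules of the two sides at ωB97M-V/def2-TZVP//B3LYP-D3(BJ)/def2-SVP in the gas phase. The blind forecast of -15.0 kcal/mol for the reaction energy in electronic energy between the separate, relaxed molecules of the two sides at ωB97M-V/def2-TZVP//B3LYP-D3(BJ)/def2-SVP in the gas phase was 3.5 kcal/mol too low.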